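Student: Which bonds change in this ring compound, and how does the path run from one end to the other?

Tutor: Let us begin at the reactant end of the path and read the drawing with care. Here is the step as drawn: `C[N:3]1[C:6](=[O:5])[C:9](=[O:10])[C:1]([N+](=O)[O-])=[C:8]1C(F)(F)F>>C/[N:3]=[C:8](\C(F)(F)F)[C:1]([N+](=O)[O-])=[C:9]=[O:10].[C-:6]#[O+:5]`. The reactant is a ring of five atoms: N3, C6, C9, C1 and C8. N3 carries the methyl group. C6 is a carbonyl carbon bearing O5, and its ring neighbour C9 is a second carbonyl carbon bearing O10. C1 carries the nitro group, C8 carries the trifluoromethyl group, and a double bond joins C1 to C8.

The step drawn here, read from left to right, is a loss of carbon monoxide from a pyrrole-2,3-dione to an imidoylketene.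

Now compare the two sides atom by atom. C6 and O5 appear on the right as carbon monoxide, a molecule of two atoms, so C6 must part from both of its ring neighbours. Two bonds break: N3-C6 and C6-C9. The remaining ring atoms form an open chain, which runs N3, C8, C1, C9 and ends at O10. In that chain N3-C8 rises to a double bond, C9-C1 rises to a double bond, and C1-C8 drops to a single bond; in the departing carbon monoxide, C6-O5 rises to a triple bond. The nitro group stays on C1, and the trifluoromethyl group stays on C8.

To follow the path we need two conventions. Unless something else is named, barriers are counted from the minimum at the reactant end of the path and given in electronic energy, in the gas phase, at B3LYP-D3(BJ)/def2-SVP. Also, the bond orders are of Wiberg's kind, in the IAO basis and the charges are IAO charges.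

The two bonds to watch are N3-C6 and C6-C9. At 50% of the stretch of the path in which the bonds change, the electronic energy at B3LYP-D3(BJ)/def2-SVP in the gas phase is 41.4 kcal/mol above the minimum at the reactant end of the path, with N3-C6 at 2.09 Å (bond order 0.31), C6-C9 at 2.03 Å (0.41).

Do the two bonds change together, or one after the other? Along the path C6-C9 lags behind N3-C6. N3-C6 reaches half of its change at 31% of the stretch of the path in which the bonds change, and C6-C9 reaches half of its change at 49% of that stretch. The path runs in one stage.

Where does the transition state lie? 57% of the stretch of the path in which the bonds change lies before the transition state.

How high does the path go? The calculation gives a barrier of 41.8 kcal/mol in electronic energy above the minimum at the reactant end of the path at B3LYP-D3(BJ)/def2-SVP in the gas phase. Alongside it stands a barrier of 39.2 kcal/mol in electronic energy above the minimum at the reactant end of the path at ωB97M-V/def2-TZVP//B3LYP-D3(BJ)/def2-SVP in the gas phase.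

How far have the two breaking bonds come at the transition state? At the transition state the two breaking bonds stand, on average, at 70% of their change in bond order; under 40% counts as early and over 60% as late, so it is late; the per cent of the stretch measures something else, the place on the way.

Now turn once more to C6 and its two bonds, N3-C6 and C6-C9. At 98% of the stretch of the path in which the bonds change, the electronic energy at B3LYP-D3(BJ)/def2-SVP in the gas phase is 37.0 kcal/mol above the minimum at the reactant end of the path, with N3-C6 at 2.55 Å (bond order 0.08), C6-C9 at 2.66 Å (0.05).

The point at 98% of that stretch is not the path's end: its energy stands 6.0 kcal/mol above the minimum at the product end of the path. For the step as a whole, the calculation finds a reaction energy of 31.0 kcal/mol in electronic energy between the minima at the two ends of the path at B3LYP-D3(BJ)/def2-SVP in the gas phase. On the same geometries the more reliable ωB97M-V/def2-TZVP gives this step a reaction energy of +21.7 kcal/mol.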